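I look at the drawn molecules before anything else. Here is the first one: `C/[N+:8]([O-:5])=[CH:1]/c1ccc(Cl)cc1`. N8 carries a methyl group and O5, and it is double-bonded to C1. C1 holds one hydrogen and a benzene ring with a chlorine at the para position. N8 has a formal plus charge and O5 a formal minus charge. Here is the second one: `FC(F)(F)OC[C:3]#[CH:7]`. C3 and C7 share a triple bond. C7 is the bare end, with one hydrogen. C3 carries a methylene group, and that methylene is joined to the oxygen of a trifluoromethoxy group.

The reacting ends are clear now. O5 and C1 are the two ends of the first molecule. C3 and C7 are the two ends of the second. I pair them. There are two ways to do it, and each way makes two new bonds.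

One way is this: `C/[N+:8]([O-:5])=[CH:1]/c1ccc(Cl)cc1.FC(F)(F)OC[C:3]#[CH:7]>>C[N:8]1[O:5][CH:7]=[C:3](COC(F)(F)F)[C@H:1]1c1ccc(Cl)cc1`. C1-C3 forms and O5-C7 forms. The arm on C3 ends up on the ring carbon joined to C1. This one is the substituted carbon at carbon path.

The other way is this: `C/[N+:8]([O-:5])=[CH:1]/c1ccc(Cl)cc1.FC(F)(F)OC[C:3]#[CH:7]>>C[N:8]1[O:5][C:3](COC(F)(F)F)=[CH:7][C@@H:1]1c1ccc(Cl)cc1`. C1-C7 forms and O5-C3 forms. The arm now ends up on the ring carbon joined to O5. This one is the substituted carbon at oxygen path.

Each drawn product is a ring of five atoms: N8, O5 and three carbons. C3-C7 is a double bond in each product, and C1-N8 drops to a single bond.

What would one expect from the structures alone? I set down what a forecaster expected. The forecaster reasoned that the arm on C3 would polarise the triple bond only weakly, with a saturated carbon between the two. The forecaster assumed that the filled orbital of the first molecule would meet the empty orbital of the second. It reasoned that the terminal carbon C7 would have the larger coefficient and should pair with C1, a mistaken match, since that filled orbital is larger on O5 than on C1. The forecaster's pairing would leave O5 on C3. The forecaster thought that the aryl-bearing C1 would meet the bare C7 more easily than C3 and its arm. It argued that the inductive pull of the trifluoromethoxy group would slightly encourage attack by O5 at C3, which is probably mistaken, since such a pull tends to favour attack at the far carbon, C7. The forecaster expected that the substituted carbon at oxygen path would have the lower barrier. The forecaster judged that the electronic bias would be weak, and it guessed a figure for the gap.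

Unless something else is named, barriers are counted from the separated molecules and given in electronic energy, in the gas phase, at ωB97M-V/def2-TZVP//B3LYP-D3(BJ)/def2-SVP. The blind forecast that the substituted carbon at oxygen path would have the lower barrier does not hold: the barrier in electronic energy above the separated molecules at ωB97M-V/def2-TZVP//B3LYP-D3(BJ)/def2-SVP in the gas phase on the substituted carbon at oxygen path, 12.0 kcal/mol, is higher than that on the substituted carbon at carbon path, 10.7 kcal/mol. The blind forecast of 1.5 kcal/mol for the gap by which the substituted carbon at oxygen path would lie below the other, both barriers taken in electronic energy above the separated molecules at ωB97M-V/def2-TZVP//B3LYP-D3(BJ)/def2-SVP in the gas phase, came out 2.8 kcal/mol too large.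

I fix the standing of the two paths now: the substituted carbon at carbon path is favoured over the substituted carbon at oxygen path, of the paths computed. The barrier in electronic energy above the separated molecules at ωB97M-V/def2-TZVP//B3LYP-D3(BJ)/def2-SVP in the gas phase of the substituted carbon at oxygen path lies 1.3 kcal/mol above that of the substituted carbon at carbon path.

Now the transition states. By bond order is meant the Wiberg bond order in the IAO basis, by charge the IAO charge, at B3LYP-D3(BJ)/def2-SVP. How far has each new bond come? I take the path with the arm beside C1 to begin with. C1-C3 stands at 31% of its change in bond order at the transition state of the substituted carbon at carbon path, and O5-C7 stands at 34% of its change in bond order. O5-C7 and C1-C3 are about equally far along at the transition state of the substituted carbon at carbon path.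

Over to the other path. C1-C7 stands at 36% of its change in bond order at the transition state of the substituted carbon at oxygen path, and O5-C3 stands at 30% of its change in bond order. I place both saddle points on the path: the transition state is early in both paths.

Where does the charge sit? I begin with the two atoms of the first molecule. The charge on C1 at the transition state of the substituted carbon at carbon path, -0.02 e, and that at the transition state of the substituted carbon at oxygen path, -0.02 e, are about the same. The charge on O5 at the transition state of the substituted carbon at oxygen path, -0.44 e, is more negative than that at the transition state of the substituted carbon at carbon path, -0.41 e.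

The two carbons of the former triple bond come next. The calculation has C3 with a charge of -0.13 e at the transition state of the substituted carbon at carbon path beside C7 with a charge of -0.13 e. The other path has C7 with a charge of -0.25 e at the transition state of the substituted carbon at oxygen path beside C3 with a charge of 0.01 e.

And the two products? The reaction energy in electronic energy between the separate, relaxed molecules of the two sides at ωB97M-V/def2-TZVP//B3LYP-D3(BJ)/def2-SVP in the gas phase on the substituted carbon at carbon path, -51.1 kcal/mol, is lower than that on the substituted carbon at oxygen path, -49.1 kcal/mol.

One more comparison remains for the barriers. The barrier in electronic energy above the separated molecules at B3LYP-D3(BJ)/def2-SVP in the gas phase on the substituted carbon at carbon path, 5.7 kcal/mol, is lower than that on the substituted carbon at oxygen path, 8.0 kcal/mol.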